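Study notes on one step, as drawn: `C[N+:7](C)([O-:6])[CH2:3]/[CH:4]=[CH:8]/c1ccc(Br)cc1>>C[N:7](C)[O:6][C@H:8](c1ccc(Br)cc1)[CH:4]=[CH2:3]`.

To the forecaster, the first thing about the left-hand structure was its charge separation: a formally positive N7 next to a negative, nucleophilic O6. The forecaster reasoned that O6 would have a strong push to find a carbon partner, and that the neutral product would supply a large driving force.

What the drawing itself fixes, for later reference: N7 carries two methyl groups, O6 and the allylic carbon C3. C3 is bonded to C4, C4 is double-bonded to C8, and C8 carries the bromophenyl ring. On the right-hand side O6 is bonded to both C8 and N7, and the double bond joins C3 and C4. So C8-O6 forms, C3-N7 breaks, C4-C3 rises to a double bond and C8-C4 drops to a single bond.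

The forecaster pictured all of this as one cyclic event with no intermediate, with O6 closing onto C8 while C3-N7 would break. The forecaster concluded that the large driving force should make the transition state early. The forecaster reasoned that the aryl ring on C8 should stabilise the partial positive character developing there. The forecaster argued that a long-range contact at a substituted benzylic carbon would still be long when the barrier is crossed. The forecaster assumed that the cationic nitrogen would be a reasonably good leaving group, and that C3-N7 should therefore stretch readily. The forecaster inferred that C8-O6 would be the longer of the two contacts at the transition state. The forecaster judged the barrier from the charge-neutralising character of the step.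

The step drawn here, read from left to right, is a [2,3]-Meisenheimer rearrangement of an allylic amine oxide.

Geometry comes next, beginning with the bond that must break. The optimised reactant has a C3-N7 distance of 1.55 Å at the reactant end of the path, and the saddle point has a C3-N7 distance of 2.24 Å at the transition state. The forecast of 2.05 Å for C3-N7 came out 0.19 Å too short.

Now the forming side. The same saddle point has a C8-O6 distance of 2.21 Å. The forecast of 2.25 Å for C8-O6 came out 0.04 Å too long, which counts as a hit. The new bond ends up with a C8-O6 distance of 1.42 Å at the product end of the path. The structure in between is a true saddle point, with a single imaginary frequency of 104i cm-1.

How far has each bond come at that point? For this question, charges are IAO charges and bond orders are Wiberg bond orders in the IAO basis, at B3LYP-D3(BJ)/def2-SVP. The two bonds at the heart of the step show C8-O6 with a bond order of 0.28 at the transition state and C3-N7 with a bond order of 0.30. The two bonds inside the allyl unit show C4-C3 with a bond order of 1.49 and C8-C4 with a bond order of 1.43. C8-O6 has covered 28% of the way to its product bond order, and C3-N7 has covered 66% of the way to its product bond order. The two forming and breaking bonds have made 47% of their change in bond order on average. The blind forecast that the transition state would be early does not hold: this is a central transition state. At the transition state, C3-N7 is further along than C8-O6.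

The motion across the saddle point can be read from the imaginary mode. C3-N7 makes up 64% of the stretching of the two forming and breaking bonds in the imaginary mode, and C8-O6 makes up 36% of the stretching of the two forming and breaking bonds in the imaginary mode.

Next, the charges, atom by atom. The oxygen shows -0.71 e on O6 at the reactant end of the path, then -0.46 e on O6 at the transition state. The nitrogen shows 0.29 e on N7 at the reactant end of the path, then 0.16 e on N7 at the transition state. The methylene end of the allyl unit shows -0.16 e on C3 at the reactant end of the path, then -0.26 e on C3 at the transition state. The benzylic end shows -0.11 e on C8 at the reactant end of the path, then -0.05 e on C8 at the transition state.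

That leaves the energetics. Unless something else is named, an energy here is an electronic energy with zero-point energy at ωB97X-D/def2-TZVP on geometries from B3LYP-D3(BJ)/def2-SVP in the gas phase, and a barrier is counted from the minimum at the reactant end of the path. Product against reactant comes to a reaction energy of -11.0 kcal/mol in electronic energy with zero-point energy between the minima at the two ends of the path at ωB97X-D/def2-TZVP//B3LYP-D3(BJ)/def2-SVP in the gas phase. The climb to the saddle point comes out as a barrier of 17.2 kcal/mol in electronic energy with zero-point energy above the minimum at the reactant end of the path at ωB97X-D/def2-TZVP//B3LYP-D3(BJ)/def2-SVP in the gas phase. The blind forecast of 21.0 kcal/mol for the barrier in electronic energy with zero-point energy above the minimum at the reactant end of the path at ωB97X-D/def2-TZVP//B3LYP-D3(BJ)/def2-SVP in the gas phase came out 3.8 kcal/mol too high.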